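`C[C:4]1=[CH:8][C@H:7](c2ncco2)[O:5]1>>C[C:4](/[CH:8]=[CH:7]\c1ncco1)=[O:5]`

`C[C:4]1=[CH:8][C@@H:7](F)[O:5]1>>C[C:4](/[CH:8]=[CH:7]\F)=[O:5]`

As drawn, from left to right, either reaction is a four-electron ring opening of a 2H-oxete.

One group is the whole difference between these two structures: the oxazol-2-yl member has an oxazol-2-yl ring on C7, and the fluoro member has a fluorine atom on C7. That oxazol-2-yl ring has five atoms, one oxygen, one nitrogen and three carbons, and it is attached through the carbon between its oxygen and its nitrogen. Everything else in the two reactants is the same. Each is a four-membered ring of one oxygen and three carbons. Going round it, the ring runs O5, C4, C8, C7 and back to O5. C4 carries a methyl group and is double-bonded to C8, C8 carries one hydrogen, and C7 carries one hydrogen beside the changed group. In both members O5-C7 breaks and the ring opens, and no bond forms between atoms that were apart. O5-C4 rises to a double bond, C8-C7 rises to a double bond, and C4-C8 drops to a single bond. The changed group sits directly on a reacting atom, at one end of the bond that breaks. Each product is an open chain, a methyl ketone with C4 as its carbonyl carbon and O5 as its carbonyl oxygen. The double bond C8-C7 is drawn cis, with the changed group and C4 on the same side.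

At 1.0 kcal/mol or less a gap counts as too close to call; one set of geometries, from B3LYP-D3(BJ)/def2-SVP, serves both levels; electronic energy and the gas phase hold for every barrier here; the zero of both barriers is the reactant at its lowest located minimum. At M06-2X/def2-TZVP, the oxazol-2-yl member has a barrier of 33.9 kcal/mol and the fluoro member one of 37.4 kcal/mol: the two lie 3.5 kcal/mol apart, and the oxazol-2-yl member has the lower barrier. The oxazol-2-yl member comes to a barrier of 31.2 kcal/mol at ωB97M-V/def2-TZVP, the fluoro member to one of 34.0 kcal/mol; the oxazol-2-yl member's is the lower by 2.8 kcal/mol. Going from M06-2X/def2-TZVP to ωB97M-V/def2-TZVP, the barrier of the oxazol-2-yl member moves by -2.7 kcal/mol, that of the fluoro member by -3.4 kcal/mol; the gap between the two, counted as the fluoro member's barrier less the oxazol-2-yl member's, changes from +3.5 kcal/mol to +2.8 kcal/mol, by 0.7 kcal/mol. With 368 pairs of 264 reactions of this class counted, the same change of level moves a barrier by 2.6 kcal/mol in the median and a pair's gap by 0.2 kcal/mol, sizes without sign; eight of ten gaps move by 0.4 kcal/mol or less; counted over the 296 pairs whose gap is called at M06-2X/def2-TZVP: the same order at ωB97M-V/def2-TZVP in 288, the other order in none, too close to call in 8; the count holds this pair too. As for a further pair of this class, the gap at M06-2X/def2-TZVP carries over to ωB97M-V/def2-TZVP as it is, within 0.4 kcal/mol in eight cases of ten; the barriers themselves move at least twice as far: 2.6 kcal/mol in the median against 0.2 kcal/mol; none of these numbers says how accurate either level is. Here the gap moves by 0.7 kcal/mol and so lies beyond the 0.4 kcal/mol that eight of ten keep; the order of the two holds, with the oxazol-2-yl member the lower at M06-2X/def2-TZVP as at ωB97M-V/def2-TZVP.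

How often such an estimate holds was counted on some computed cases of the class; for further cases it may hold less often.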